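Notes on one pair of ring closures: same nitrone, two alkynes. The drawn reaction for the methoxycarbonyloxy member is `c1ccc([N+:5](=[CH2:8])[O-:1])cc1.COC(=O)OC[C:7]#[CH:4]>>COC(=O)OC[C:7]1=[CH:4][O:1][N:5](c2ccccc2)[CH2:8]1`. The nitrone `[CH2:8]=[N+:5]([O-:1])c1ccccc1` carries a phenyl and O1 on N5, and C8 is a bare methylene end. The alkyne `[CH:4]#[C:7]COC(=O)OC` has a hydrogen on C4 and the chain on C7. C8-C7 forms, O1-C4 forms, and a ring of five atoms closes. C8-N5 drops to a single bond, and C4-C7 drops from a triple to a double bond. The methoxymethyl member keeps the nitrone and brings the alkyne `C#CCCOC` instead.

In both alkynes the chain starts with a methylene on C7, and the changed group hangs on that methylene. The nitrone end is untouched. In the methoxycarbonyloxy member a carbonate oxygen sits directly on that methylene. In the methoxymethyl member a second methylene stands between it and the ether oxygen. That puts the change off the reacting atoms but on a neighbour of C7.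

The forecaster reasoned that the carbonate oxygen would pull electron density out of the triple bond by induction. That pull should make the alkyne a somewhat better acceptor toward the nitrone oxygen. With the ether oxygen one carbon further away, the pull should be weaker and the chain would behave almost like a plain alkyl group. The forecaster expected the carbonate-bearing alkyne to have the lower barrier. The forecaster reasoned that the effect would be only inductive and one carbon removed from the reacting atom; it judged the gap from that.

Unless the sentence names something else, read every energy as electronic energy at ωB97M-V/def2-TZVP on geometries from B3LYP-D3(BJ)/def2-SVP in the gas phase and every barrier as measured from the separated molecules. The blind forecast that the methoxycarbonyloxy member would have the lower barrier holds: the barrier in electronic energy above the separated molecules at ωB97M-V/def2-TZVP//B3LYP-D3(BJ)/def2-SVP in the gas phase for the methoxymethyl member, 9.8 kcal/mol, is higher than that for the methoxycarbonyloxy member, 6.5 kcal/mol. On the size of the difference, the blind forecast of 1.5 kcal/mol for the gap by which the methoxycarbonyloxy member would lie below the other, both barriers taken in electronic energy above the separated molecules at ωB97M-V/def2-TZVP//B3LYP-D3(BJ)/def2-SVP in the gas phase, came out 1.8 kcal/mol too small, which counts as a hit. Going from the ether chain to the carbonate chain, the barrier in electronic energy above the separated molecules at ωB97M-V/def2-TZVP//B3LYP-D3(BJ)/def2-SVP in the gas phase of the methoxycarbonyloxy member lies 3.3 kcal/mol below that of the methoxymethyl member.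

Now the transition states. The bond orders are of Wiberg's kind, in the IAO basis, at B3LYP-D3(BJ)/def2-SVP. The chain stands on C7, which brings up C8-C7, and then the bond at the other end of the alkyne, O1-C4. Set side by side, the two members are about the same in the mean share of their change in bond order that the two forming bonds have made, the share of its change in bond order that C8-C7 has made and the share of its change in bond order that O1-C4 has made, all at the transition state. Inside the carbonate member, C8-C7 and O1-C4 are about equally far along at the transition state of the methoxycarbonyloxy member. On how evenly the two forming bonds change, the synchronicity at the transition state of the methoxycarbonyloxy member, 0.95, is larger than that at the transition state of the methoxymethyl member, 0.89. As for the place on the path, the transition state is early in both members.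

Where the step ends: the reaction energy in electronic energy between the separate, relaxed molecules of the two sides at ωB97M-V/def2-TZVP//B3LYP-D3(BJ)/def2-SVP in the gas phase for the methoxymethyl member, -52.5 kcal/mol, is higher than that for the methoxycarbonyloxy member, -56.3 kcal/mol. A last look at the barriers: the barrier in electronic energy above the separated molecules at B3LYP-D3(BJ)/def2-SVP in the gas phase for the methoxycarbonyloxy member, 0.4 kcal/mol, is lower than that for the methoxymethyl member, 3.6 kcal/mol.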